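The question is how the fragmentation `[H]/N=[C:4](\C)[CH2:1][CH2:2][O:6]O>>[CH2:2]=[CH2:1].[H]/N=[C:4](\C)[O:6]O` runs from the reactant to its two products: which bonds change, where the transition state lies, how high the barrier is, and how the bonds change along the path.

Start with the groups around the reacting atoms. C4 is an imine carbon: it carries the nitrogen through a double bond, a methyl group and C1, and the nitrogen bears one hydrogen. C1 is a methylene joined to a second methylene, C2. C2 carries O6, and O6 is bonded to a second oxygen that bears hydrogen, so the chain ends in a hydroperoxide group. Comparing the two sides of the reaction gives the bond changes. C4-O6 forms, C1-C4 and C2-O6 break, and C2-C1 rises to a double bond. This releases ethylene from C1 and C2 and leaves O6 attached to C4. The reacting atoms C4, C1, C2 and O6 form a ring of four atoms at the transition state.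

From these structures one would expect a demanding step. The forecaster reasoned that a cyclic change through only four atoms cannot align the breaking and forming orbitals well. The forecaster reasoned that C4 should be electrophilic, since the nitrogen could take up electron density as O6 approaches. It judged that this would give the four-centre process some polar assistance. O6 was expected to begin bonding to C4 before the skeleton falls apart. The ordinary C1-C4 bond should stay largely intact until the new bond to O6 has substantially formed. The forecaster thus expected C4-O6 to change ahead of C1-C4. It pictured a transient zwitterion-like region on the way to the release of ethylene, and it concluded that the path would run in two stages. The forecaster expected partial bonds on both sides at the transition state, which should then sit near the middle of the path.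

Now to the calculation. Here, energies are given in electronic energy at B3LYP-D3(BJ)/def2-SVP in the gas phase, unless something else is named, and a barrier is counted from the minimum at the reactant end of the path. Throughout, bond orders are Wiberg bond orders in the IAO basis.

The place to look first is the new contact between C4 and O6, together with the two bonds that must break. At 27% of the stretch of the path in which the bonds change the electronic energy at B3LYP-D3(BJ)/def2-SVP in the gas phase is 40.1 kcal/mol above the minimum at the reactant end of the path, with C4-O6 at 1.85 Å (bond order 0.30), C1-C4 at 1.62 Å (0.92), C2-O6 at 1.59 Å (0.85).

Where on the path does the saddle point stand? The transition state lies at 62% of the stretch of the path in which the bonds change. The blind forecast that the transition state would be central holds: judged by how far the bond changes have come, the transition state is central.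

How high is it? The calculation finds a barrier of 76.4 kcal/mol in electronic energy above the minimum at the reactant end of the path at B3LYP-D3(BJ)/def2-SVP in the gas phase. Beside it stands a barrier of 78.5 kcal/mol in electronic energy above the minimum at the reactant end of the path at ωB97M-V/def2-TZVP//B3LYP-D3(BJ)/def2-SVP in the gas phase. On the height of the climb, the blind forecast of 48.0 kcal/mol for the barrier in electronic energy above the minimum at the reactant end of the path at B3LYP-D3(BJ)/def2-SVP in the gas phase came out 28.4 kcal/mol too low.

The three single bonds can now be followed one by one, each by the place on the path where its change reaches the midpoint. C4-O6 reaches half of its change at 49% of the stretch of the path in which the bonds change, C1-C4 reaches half of its change at 63% of that stretch, and C2-O6 reaches half of its change at 57% of that stretch. The saddle point itself allows a direct comparison of the forming bond with one of the breaking bonds: at the transition state, C4-O6 is further along than C1-C4. Regarding the sequence along the path, the blind forecast that C4-O6 would change before C1-C4 along the path has the numbers leaning in its favour: they put C4-O6 ahead, though not by enough on every measure for a firm call.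

The overall shape of the path remains. The forecast that the path would run in two stages does not hold: along the path the bonds change in one stage.

Past the saddle point, the same three distances and their bond orders are the things to look at. At 75% of the stretch of the path in which the bonds change the electronic energy at B3LYP-D3(BJ)/def2-SVP in the gas phase is 69.2 kcal/mol above the minimum at the reactant end of the path, with C4-O6 at 1.51 Å (bond order 0.82), C1-C4 at 2.07 Å (0.27), C2-O6 at 2.02 Å (0.17). The point at 75% of that stretch is not the path's end: its energy stands 54.7 kcal/mol above the minimum at the product end of the path. The step has a reaction energy of 14.5 kcal/mol in electronic energy between the minima at the two ends of the path at B3LYP-D3(BJ)/def2-SVP in the gas phase.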